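Looking at `[C@@H]1(C(=C)C(OC)=O)[C@@H](OC(=O)C(CO)=C)C[C@@]2([CH:4]=[CH2:8])[C@H](C(=C)C(=O)OC2)[C@H]1O.Fc1ccc([C:3]#[N+:1][O-:6])cc1>>C(O)C(=C)C(O[C@@H]1[C@H]([C@H](O)[C@@H]2[C@@](C1)([C@@H:4]1[O:6][N:1]=[C:3]([CH2:8]1)c1ccc(cc1)F)COC(C2=C)=O)C(C(OC)=O)=C)=O`, the forecaster thought of one step in which the two new bonds would not form at the same pace. The drawing shows a cycloaddition of a nitrile oxide to a terminal alkene. The forecaster saw the drawings, the changing bonds, the method and what was asked, and no number. Two things have to be known: how close the reacting atoms stand at the saddle point, and how high the barrier is.

The forecaster expected carbon-carbon overlap to develop early and C8-C3 to be the tighter of the two contacts. It reasoned that the oxygen end would be held back by the bending needed at the dipole. It reasoned that O6 would have to approach C4 past the lactone methylene and the cyclohexane ring. The forecaster expected this to stretch C4-O6 somewhat.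

And the barrier, what should it be? The forecaster reasoned that the unconjugated alkene would get no special electronic help. It thought of nitrile oxides as reactive dipoles. It expected the surroundings of C4 to raise the barrier slightly. It expected dispersion contact between the aryl ring and the large substrate to lower the barrier in the gas phase. It thought that weak attraction to the free hydroxyl or ester groups might lower it as well. The forecaster concluded that these effects would roughly offset each other.

Now the calculation. The source of the energies and coordinates is a neural network potential, OrbMol v2. The potential aims to copy ωB97M-V/def2-TZVPD. Geometries and energies both carry a correction from a small network trained on related steps at the potential's target DFT level. Energies are gas-phase electronic energy, counted from the isolated molecules.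

How high, then, is the barrier? This step has an activation barrier of 9.0 kcal/mol. The blind forecast of 12.5 kcal/mol for the barrier turned out 3.5 kcal/mol too high. What separates the two sides? The balance is a -54.7 kcal/mol reaction energy between the separate, relaxed molecules of the two sides. The path began from a single starting conformer.

The next thing to pin down is how much bond exists at the transition state, and for that a measure is needed: bond orders (Wiberg) and charges come from GFN2-xTB. The two new bonds carry a C8-C3 bond order of 0.26 at the saddle and a C4-O6 bond order of 0.19. In the reactants C8-C4 is drawn double and C3-N1 triple; in the product C8-C4 is drawn single and C3-N1 double. Here the calculation adds a C8-C4 bond order of 1.68 at the saddle, a C3-N1 bond order of 2.08 and an N1-O6 bond order of 1.36. Which way does charge go? The substrate has given up electron density at the transition state, and the fluorophenyl nitrile oxide has taken up electron density at the transition state.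

What remains is the distances themselves. The yardstick is C8-C3 measuring 1.50 Å in the path's last minimum and C4-O6 measuring 1.45 Å at the product end. For the new carbon-carbon bond there is C8-C3 measuring 2.17 Å at the transition state. The forecast of 2.23 Å for C8-C3 ended up 0.06 Å too long. For the carbon-oxygen bond the structure has C4-O6 measuring 2.27 Å in the transition state. The guess of 2.42 Å for C4-O6 was 0.15 Å too long.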